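At the reactant end of the path, before any bond has started to change, both molecules are intact, and the step as drawn runs `[BH3-:6][NH3+:7].Cc1ccc(C[CH:5]=[O:1])cc1>>[BH2:6][NH2:7].Cc1ccc(C[CH2:5][OH:1])cc1`. The step drawn here, read from left to right, is a transfer of two hydrogens from an amine borane to a carbonyl group.

The left-hand molecule is ammonia borane, `[BH3-:6][NH3+:7]`. Boron B6 carries three hydrogens, nitrogen N7 carries three hydrogens, and a single bond joins B6 to N7. As drawn, B6 has a formal negative charge and N7 a formal positive charge. Nothing but hydrogen sits on either atom, apart from the bond between them. Of the six hydrogens, two take part: H6 on B6 and H7 on N7. The other four stay where they are.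

The other molecule is an aldehyde, `Cc1ccc(C[CH:5]=[O:1])cc1`. Its carbonyl carbon C5 bears O1 by a double bond, one hydrogen of its own, and a methylene group. That methylene group links C5 to a benzene ring, so the ring stands one carbon away from the carbonyl carbon. The ring has a methyl group para to the side chain. O1 carries nothing besides C5.

Now the changes. H6 moves from boron to carbon: B6-H6 breaks and H6-C5 forms. H7 moves from nitrogen to oxygen: H7-N7 breaks and H7-O1 forms. Two bonds form and two break, all in the same step, and the two hydrogens end on the two different atoms of the carbonyl group. C5-O1 drops to a single bond.

On the right-hand side, C5 carries the former H6, its own hydrogen, the methylene group and O1, and O1 carries the former H7: the aldehyde has become a primary alcohol, `Cc1ccc(CCO)cc1`. The boron and nitrogen leave as `[BH2:6][NH2:7]`, with two hydrogens on B6 and two on N7, and the formal charges of the left-hand side are gone. The ring, its methyl group and the methylene group are the same on both sides.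

How far have these four bonds come at the saddle point, and where does that stand among steps of this class?

A bond's progress is the share made of its change in Wiberg bond order from end to end of the path; the energies, electronic, in the gas phase, at B3LYP-D3(BJ)/def2-SVP, count from the complex of the two partners. This step's barrier is 9.8 kcal/mol and its reaction energy -18.2 kcal/mol. At the saddle point H7-O1 measures 1.37 Å (bond order 0.29), H6-C5 measures 1.37 Å (bond order 0.44), H7-N7 measures 1.15 Å (bond order 0.60) and B6-H6 measures 1.38 Å (bond order 0.49). There the four forming and breaking bonds have come 40% of their way on the mean; in its class, 97 steps computed alike, the median is 38% and eight of ten lie between 35% and 41%: this step lies at the upper edge of that span, within a point of its end. Halved at the median of their reaction energies, -15.3 kcal/mol, these steps show a median of 38% at the saddle points of the more downhill half and of 39% in the other half: within a point of each other: in this class the two halves do not part; this step is of the more downhill half. Beside two other classes computed alike, from the most downhill on, each with its median reaction energy and the median of how far the bonds have come at its saddle points: 145 steps of the kind a 1,3-dipolar cycloaddition of an azide to an alkyne: -66.6 kcal/mol, 22%; this step's own class, 97 steps: -15.3 kcal/mol, 38%; 90 steps of the kind a retro-Diels-Alder loss of an alkyne from a 7-oxanorbornadiene to a furan: +11.2 kcal/mol, 60%. On a next step of this step's class allow for 3 points to either side of the class's median: eight of ten or more of its steps lie within that.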